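What happens in `C[CH2:7]C.C=[C-:5]/[NH+:9]=[N:4]\O>>C=[C:5]([NH:9][NH:4]O)[CH:7](C)C`, and how high is its barrier?

Start with the bonds: C7-C5 and N4-H7 have to be made, and C7-H7 has to be broken. The bonds that change in this step: a carbon-carbon bond forms, a hydrogen-nitrogen bond forms, a carbon-hydrogen bond breaks and a nitrogen-nitrogen double bond becomes a single bond; the members of its class, steps that start from two molecules, drawn from a public data set and recomputed here, share this pattern. Of a structure only the changing bonds, and which of them have an atom in common, decide on membership; 9 non-hydrogen atoms is the largest member's size.

Take the two molecules in turn. The first is propane, an open chain of three carbons. C7 is its central carbon, with a methyl group on each side and H7 as one of its two hydrogens. The second molecule is an open chain of five non-hydrogen atoms. Its methylene end is double-bonded to C5, which bears no hydrogen and a formal negative charge. The other neighbour of C5 is N9, which bears one hydrogen and a formal positive charge and is double-bonded to N4. N4 bears the hydroxyl group and no hydrogen. C5 and N4 are both bonded to N9, so the two atoms that take up new bonds share that neighbour. The changing bonds link up as well: C7-C5 and C7-H7 share C7, C7-H7 and N4-H7 share H7, and N4-H7 and N4-N9 share N4. In the one product, C7 bears C5 in place of H7, N4 bears the former H7 beside its hydroxyl group, N4-N9 drops to a single bond, and no atom carries a formal charge.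

Both barriers count from the separated molecules, at B3LYP-D3(BJ)/def2-SVP in the gas phase, with geometries and harmonic frequencies of that level; in this class two molecules meet at the saddle point. Zero-point energy is what a molecule's vibrations keep at absolute zero; a barrier takes in its change from starting point to saddle point. For this step the calculation gives 33.8 kcal/mol in electronic energy and 31.7 kcal/mol with zero-point energy: its correction is -2.1 kcal/mol. -1.1 kcal/mol is the median correction over 36 of the class's steps, and -2.0 kcal/mol to -0.4 kcal/mol holds four in five of them; the step told here lies under that range. With only the electronic barrier of a further step in hand: take off 1.1 kcal/mol, keep 0.9 kcal/mol as margin; at least four of five counted steps lay inside. Applied here the rule yields 32.7 kcal/mol, the calculation 31.7 kcal/mol; that leaves 1.0 kcal/mol, which is outside the margin.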